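The forecaster could see the structures, the bonds that change, the level, the medium and the question asked; it could see no number from the calculation. The reaction as drawn is `c1c(ccc(CCCC)c1)Nc1n[c:2](cs1)[C:6](C)C.c1cccc(S(=O)([CH:1]=[CH2:5])=O)c1>>O=S(c1ccccc1)(=O)[CH:1][CH2:5][C:6](C)(C)[c:2]1nc(Nc2ccc(cc2)CCCC)sc1`. The change drawn is an addition of a carbon radical to an alkene that carries an acceptor group. In the drawing, C6 bears two methyl groups and is joined to C2 of the thiazole ring, and C5 is the terminal carbon of the vinyl sulfone. C6-C5 forms, and in the product the radical centre stands on C1, next to the sulfonyl group.

The forecaster reasoned that a tertiary radical with electron-rich substituents would be nucleophilic and that the sulfonyl group would lower the acceptor orbital of the alkene. It reasoned that this polar match would help, with the aminothiazole ring adding some charge-transfer stabilization at the transition state. The forecaster argued that C6 would give up its conjugation with the ring as it pyramidalized. It expected only modest stabilization of the product radical by the sulfonyl group, and it expected a step exothermic but less so than for a simple alkyl radical. The forecaster thought that bonding to fully substituted C6 would cost energy, and that the unsubstituted C5 terminus would ease this cost. It reasoned that contacts between the sulfone and the aromatic rings would bind the two partners, and that part of this binding would be lost at the saddle point. The forecaster reasoned that the stabilized radical and the reduced exothermicity would shift the transition state somewhat later than for a simple alkyl radical. It expected repulsion to discourage close approach of C6 and C5.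

For the energies that come next, the zero is the two partners' complex, in gas-phase electronic energy. A neural network potential named OrbMol v2 yielded both energies and geometries.

The computation yields an 11.9 kcal/mol barrier. The blind guess of 11.0 kcal/mol for the barrier proved 0.9 kcal/mol too low. For the step as drawn, the computed energy change is a -8.9 kcal/mol reaction energy, between the path's two minima. The barrier is counted from one arrangement and conformer of the partners, and a lower one is not ruled out.

The geometries come next, beginning with the two bonds beside the reacting centres. The alkene bond of the vinyl sulfone shows a C5-C1 separation of 1.32 Å at the start of the path, a C5-C1 distance of 1.36 Å at the saddle and a C5-C1 distance of 1.48 Å at the path's end. The bond between the ring and the radical carbon shows C2-C6 measuring 1.40 Å at the reactant end of the path, a C2-C6 distance of 1.45 Å at the saddle and a C2-C6 distance of 1.51 Å in the path's last minimum. The new bond shows a C6-C5 length of 1.56 Å at the path's end and a C6-C5 distance of 2.14 Å in the transition structure. The forecast of 2.27 Å for C6-C5 ended up 0.13 Å too long. The potential imitates ωB97M-V in def2-TZVPD.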